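`C[N+:9](=[CH2:7])[N-:8]C(=O)C(F)(F)F.Br[C:4]#[CH:1]`

Which bonds have to be made and which broken, among C7-C4, N8-C1, C7-N9 and C4-C1, in this reaction: `C[N+:9](=[CH2:7])[N-:8]C(=O)C(F)(F)F.Br[C:4]#[CH:1]>>C[N:9]1[CH2:7][C:4](Br)=[CH:1][N:8]1C(=O)C(F)(F)F`?

The step drawn here, read from left to right, is a 1,3-dipolar cycloaddition of an azomethine imine to an alkyne.

What is each molecule? The left-hand one, `[CH2:7]=[N+:9](C)[N-:8]C(=O)C(F)(F)F`, is an open chain with two nitrogens joined by a single bond. N9 carries a formal positive charge, a methyl group and a double bond to the methylene carbon C7. N8 carries a formal negative charge and a trifluoroacetyl group, which is a carbonyl carbon bearing a trifluoromethyl group. The partner, `[CH:1]#[C:4]Br`, is a two-carbon alkyne. Its triple bond joins C4, which bears bromine, to C1, which bears hydrogen.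

Which ends meet? The new bond C7-C4 forms between the methylene carbon and the bromine-bearing carbon. The new bond N8-C1 forms between the acylated nitrogen and the hydrogen-bearing carbon.

What becomes of the bonds already present? C7-N9 drops to a single bond. C4-C1 drops to a double bond. No bond breaks as drawn: the nitrogen-nitrogen bond and the carbon-bromine bond stay in place, and every atom of both molecules ends up in the product.

What is new in the product? A five-membered ring runs through N9, C7, C4, C1 and N8, closed by the nitrogen-nitrogen bond, and both formal charges are gone. C4 now bears bromine and C1 hydrogen, at the two ends of the ring double bond. C7 is a ring methylene, N9 keeps its methyl group and N8 its trifluoroacetyl group.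

Counted from the separated molecules; in this class two molecules meet at the saddle point; all at B3LYP-D3(BJ)/def2-SVP in the gas phase, the geometries and harmonic frequencies too. The energy that vibrations keep at absolute zero, the zero-point energy, differs between starting point and saddle point: that difference is added. In electronic energy 6.4 kcal/mol, with zero-point energy 7.2 kcal/mol: this reaction's correction comes to +0.8 kcal/mol. Over 54 counted reactions of the class: a median of +1.0 kcal/mol, +0.7 kcal/mol to +1.2 kcal/mol for four in five. A margin of 0.3 kcal/mol around the electronic barrier plus 1.0 kcal/mol took in at least four in five of these reactions: keep it for a further reaction. This reaction's own sum, 7.4 kcal/mol, misses the computed 7.2 kcal/mol by 0.2 kcal/mol: inside the margin.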